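`C[O:7][C:5]#N.C/[CH:6]=[C:4](/C)N`

The bonds to be made are C5-C4 and O7-C6, the bond to be broken is O7-C5, and the step that carries them is `C[O:7][C:5]#N.C/[CH:6]=[C:4](/C)N>>C[O:7][C@H:6](C)[C@:4](C)(N)[C:5]#N`. The class of this step gathers steps that start from two molecules, drawn from a public data set and recomputed alike, in each of which, as here, a carbon-carbon bond forms, a carbon-oxygen bond forms, a carbon-oxygen bond breaks and a carbon-carbon double bond becomes a single bond. Of a structure only the changing bonds, and which of them have an atom in common, decide on membership; 10 non-hydrogen atoms is the largest member's size.

What are the two molecules? One is methyl cyanate: C5 carries a triple bond to nitrogen and a single bond to O7, and O7 carries a methyl group. The other is an enamine: C4 and C6 share the double bond, C4 carries a methyl group and an amino group, and C6 carries a methyl group and a hydrogen.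

Which atoms meet? C5 of the cyanate meets C4 of the enamine, and C5-C4 forms. O7 meets C6, and O7-C6 forms. O7-C5 breaks, and C4-C6 drops to a single bond. At the saddle point the reacting atoms C4, C5, O7 and C6 form a ring of four atoms.

What is new in the product? C4 now bears a cyano group beside its methyl and amino groups, and C6 bears a methoxy group beside its methyl group and hydrogen. Both atoms are drawn as stereocentres, each with a defined configuration.

Gas phase, electronic energies, barriers from the separated molecules; the geometries come from B3LYP-D3(BJ)/def2-SVP. The barrier of this step: 44.2 kcal/mol at B3LYP-D3(BJ)/def2-SVP; 49.7 kcal/mol at ωB97M-V/def2-TZVP; the move, +5.5 kcal/mol. In its class, 179 steps computed alike, the same change comes to +5.3 kcal/mol in the median and to between +2.7 kcal/mol and +9.2 kcal/mol in eight of ten: this step lies inside that span. For a next step computed alike expect the barrier at ωB97M-V/def2-TZVP within 3.9 kcal/mol of its barrier at B3LYP-D3(BJ)/def2-SVP plus the class's median: eight of ten or more of the counted steps lay inside. With nothing added this step's barrier at B3LYP-D3(BJ)/def2-SVP lies 5.5 kcal/mol from the one at ωB97M-V/def2-TZVP; the class's median brings it to 49.5 kcal/mol, which is 0.2 kcal/mol off: within the allowance. This step belongs to the 179 steps counted.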